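`CC(C)C/[C:9](=[CH:7]/[O:1][C:8](C)=O)[C:5](C)=[O:4]>>CC(C)C/[C:9]([CH:7]=[O:1])=[C:5](\C)[O:4][C:8](C)=O`

`C[C:8](=O)[O:1]/[CH:7]=[C:9](/c1ccccn1)[C:5](C)=[O:4]>>C[C:8](=O)[O:4]/[C:5](C)=[C:9](/c1ccccn1)[CH:7]=[O:1]`

The two reactions drawn here belong to one class: read from left to right, each is a 1,5-shift of an acyl group between the two oxygens of an enol ester of a 1,3-dicarbonyl compound.

Both molecules share the same working part: a five-atom chain O1, C7, C9, C5, O4, with an acetyl group on O1 at the start. C7 carries one hydrogen and is double-bonded to C9; C5 is a ketone carbon with a methyl group, and O4 is its carbonyl oxygen. Each starting material is therefore an enol acetate on the aldehyde end of the dicarbonyl, with the ketone end free. C8, the carbonyl carbon of the acetyl group, is the atom that changes partners. In both the isobutyl member and the 2-pyridyl member, the new bond O4-C8 forms and the old bond O1-C8 breaks. Along the chain, C7-O1 rises to a double bond, C5-C9 rises to a double bond, C9-C7 drops to a single bond and O4-C5 drops to a single bond.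

The one group that differs stands on C9, the middle atom of the chain, two bonds from O1 and two from O4. C9 makes no new bond to another atom and loses none, though its two chain bonds change order. In the isobutyl member the group on C9 is a branched chain of four carbons, bonded through its methylene end. In the 2-pyridyl member it is a six-membered ring with one nitrogen, bonded through the ring carbon next to that nitrogen. Each product is an enol acetate at the other end, with the acetyl group on O4, and C7 is now an aldehyde carbon carrying O1.

The energies in both media rest on the geometries optimised in the gas phase; for either member a barrier is the height above the reactant at its lowest located minimum; a gap is called only where it is larger than 1.0 kcal/mol; the barriers are given in electronic energy, all of them at B3LYP-D3(BJ)/def2-SVP. For the isobutyl member the barrier in the gas phase is 16.6 kcal/mol, for the 2-pyridyl member it is 15.4 kcal/mol; the gap is 1.2 kcal/mol, and the lower barrier is the 2-pyridyl member's. In a conductor-like polarizable continuum model of toluene the calculation gives 16.9 kcal/mol for the isobutyl member and 15.7 kcal/mol for the 2-pyridyl member: the 2-pyridyl member has the lower barrier, by 1.2 kcal/mol. Going from the gas phase to the conductor-like model of toluene, the barrier of the isobutyl member moves by +0.3 kcal/mol, that of the 2-pyridyl member by +0.3 kcal/mol; the gap, the 2-pyridyl member's barrier less the isobutyl member's, stays at -1.2 kcal/mol: unchanged to the tenth. For the 311 pairs counted in this class, which 235 reactions make up, 0.3 kcal/mol is the median size of a barrier's move and 0.2 kcal/mol that of a gap's; eight of ten gaps move by 0.5 kcal/mol or less; counted over the 175 pairs whose gap is called in the gas phase: the same order in the conductor-like model of toluene in 158, the other order in none, too close to call in 17; the count takes in this pair too. As for a further pair of this class, the gap in the gas phase stands for the gap in the conductor-like model of toluene, give or take 0.5 kcal/mol in eight cases of ten; a single barrier moves further, though by less than twice as much: 0.3 kcal/mol in the median against 0.2 kcal/mol; none of these numbers says how accurate the continuum model is. Here the gap moves by 0.0 kcal/mol, which is within the allowance of 0.5 kcal/mol; the order of the two holds, with the 2-pyridyl member the lower in the gas phase as in the conductor-like model of toluene.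

How often such an estimate holds was counted on some computed cases of the class; for further cases it may hold less often.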